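At the reactant end of the path every bond of the ring is still intact, and the step runs from there as drawn: `CC(C)C[C:2]1=[C:8](C)[N:1](C)[C:7](=[O:9])[C:3]1=O>>CC(C)C[C:2](/[C:8](C)=[N:1]/C)=[C:3]=O.[C-:7]#[O+:9]`. The step drawn here, read from left to right, is a loss of carbon monoxide from a pyrrole-2,3-dione to an imidoylketene.

The reactant is a five-membered ring of four carbons and one nitrogen. Going round it from the nitrogen, N1 is bonded to C7 and to C8 and carries a methyl group outside the ring. C7 is a carbonyl carbon, double-bonded to O9, and its other ring neighbour is C3. C3 is also a carbonyl carbon, with an oxygen of its own that bears no label, so the two carbonyl groups are adjacent and C7-C3 is the bond that joins them. C2 is bonded to C3 and carries an isobutyl group. C8 is double-bonded to C2, carries a methyl group and is bonded back to N1, which completes the ring. The nitrogen thus stands between the carbonyl carbon C7 and the methyl-bearing carbon C8, and the isobutyl and methyl groups sit at the two ends of the ring's carbon-carbon double bond.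

Two bonds break, N1-C7 and C7-C3. Both belong to C7, so C7 leaves the ring with O9 attached and with its two ring neighbours gone. As drawn, no bond forms between atoms that were unbonded in the reactant. The remaining changes are changes of order. N1-C8 rises to a double bond, which gives an imine unit with a methyl group on N1 and another on C8. C2-C8 drops to a single bond. C3-C2 rises to a double bond, so C3 is now double-bonded to both C2 and its oxygen, and this is the ketene unit. C2 keeps its isobutyl group. C7-O9 rises to the triple bond of carbon monoxide. Two molecules stand at the product end: the open-chain imidoylketene and carbon monoxide.

At B3LYP-D3(BJ)/def2-SVP in the gas phase: electronic energies, counted from the minimum at the reactant end of the path; a bond's progress is the share made of its change in Wiberg bond order between the path's two ends. This step's barrier is 51.3 kcal/mol and its reaction energy +42.8 kcal/mol. The saddle point in numbers: N1-C7 2.10 Å (bond order 0.31) and C7-C3 2.35 Å (bond order 0.20). On the mean the two breaking bonds have come 76% of their way at the saddle point; the 182 steps of its class computed alike show a median of 74%, eight of ten between 71% and 77%: this step lies at the upper edge of that span, within a point of its end. These steps split at their median reaction energy, +37.8 kcal/mol: the less uphill half has its saddle points at a median of 73%, the other half at 75%: in this class the bonds have come less far at the saddle points of the less uphill steps; this step is of the more uphill half. Its class beside two others computed alike, in the order of their median reaction energies; each gives that median and the median of how far the bonds have come at the saddle points: a 1,3-dipolar cycloaddition of a nitrile imine to an alkyne, 156 steps: -108.0 kcal/mol, 15%; a four-electron ring opening of a 2H-oxete, 216 steps: -27.6 kcal/mol, 48%; this step's class, 182 steps: +37.8 kcal/mol, 74%. A next step of this step's class has 3 points to allow for around the class's median: eight of ten or more of its steps keep within that; less far the less uphill that next step is. On the same geometries the more reliable ωB97M-V/def2-TZVP gives this step a reaction energy of +33.7 kcal/mol. At ωB97M-V/def2-TZVP the median reaction energy for this step's class would be about +29 kcal/mol in place of +37.8 kcal/mol.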